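Look at the two molecules as drawn, `C/[C:3](N)=[C:9](/C)[CH:1]=[O:4]` and `C/[C:3](N)=[C:9](/C)[C:1](=[O:4])O`. C3 carries an amino group and a methyl group, C9 carries a methyl group, and C1 is the carbonyl carbon, with O4 double-bonded to it. What has to happen? O4 closes onto C3, so a ring of four atoms appears, made of O4, C3, C9 and C1. C3-O4 forms, C3-C9 drops to a single bond, C9-C1 rises to a double bond and C1-O4 drops to a single bond.

What differs between the two? One group on C1: a hydrogen in the hydrogen member, a hydroxy group in the hydroxy member. How close is that to the action? C1 is itself a reacting atom, so the group sits directly on an atom whose bonds change, and O4 is bonded to that same atom.

What would you expect from the structures alone? The forecaster reasoned that the hydroxy oxygen would donate strongly into the carbonyl. It expected O4 to give up that carbonyl character at a greater price in the hydroxy member. It reasoned that the hydrogen member would have less to give up. It reasoned that the amino group on C3 would push electron density toward the carbonyl, and that the carbonyl of the hydrogen member would accept this push better. The forecaster expected the hydrogen member to have the lower barrier, and it guessed a figure for the gap.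

For the energies, unless something else is named, an energy here is an electronic energy at ωB97M-V/def2-TZVP on geometries from B3LYP-D3(BJ)/def2-SVP in the gas phase, and a barrier is counted from the minimum at the reactant end of the path. The blind forecast that the hydrogen member would have the lower barrier holds: the barrier in electronic energy above the minimum at the reactant end of the path at ωB97M-V/def2-TZVP//B3LYP-D3(BJ)/def2-SVP in the gas phase for the hydrogen member, 35.2 kcal/mol, is lower than that for the hydroxy member, 41.8 kcal/mol. As to the size of the gap, the blind forecast of 3.0 kcal/mol for the gap by which the hydrogen member would lie below the other, both barriers taken in electronic energy above the minimum at the reactant end of the path at ωB97M-V/def2-TZVP//B3LYP-D3(BJ)/def2-SVP in the gas phase, came out 3.6 kcal/mol too small. Swap the hydrogen on C1 for the hydroxy group in the calculation and the barrier in electronic energy above the minimum at the reactant end of the path at ωB97M-V/def2-TZVP//B3LYP-D3(BJ)/def2-SVP in the gas phase of the hydroxy member lies 6.6 kcal/mol above that of the hydrogen member.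

Take the transition states now, one bond at a time. Which bond do you ask about? The group stands on C1, and O4 is bonded to C1. The bond to ask about is C3-O4, the new bond that closes the ring. The bond orders are of Wiberg's kind, in the IAO basis, at B3LYP-D3(BJ)/def2-SVP. How far has C3-O4 come? The share of its change in bond order that C3-O4 has made at the transition state of the hydroxy member, 59%, is larger than that at the transition state of the hydrogen member, 37%. And where does each transition state stand on the path? The transition state of the hydrogen member is early, and the transition state of the hydroxy member is central.

Where does each step end? In a ring of four atoms: `CC1=COC1(C)N` for the hydrogen member, `CC1=C(O)OC1(C)N` for the hydroxy member. The reaction energy in electronic energy between the minima at the two ends of the path at ωB97M-V/def2-TZVP//B3LYP-D3(BJ)/def2-SVP in the gas phase for the hydrogen member, 23.9 kcal/mol, is lower than that for the hydroxy member, 38.2 kcal/mol.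

One more pair of barriers completes the energies. The hydrogen member also has a 37.5 kcal/mol barrier in electronic energy above the minimum at the reactant end of the path at B3LYP-D3(BJ)/def2-SVP in the gas phase for the hydrogen member. The hydroxy member comes to a 44.2 kcal/mol barrier in electronic energy above the minimum at the reactant end of the path at B3LYP-D3(BJ)/def2-SVP in the gas phase for the hydroxy member.

Does the barrier go along with how far C3-O4 has come at the transition state? In this pair the lower barrier in electronic energy above the minimum at the reactant end of the path at ωB97M-V/def2-TZVP//B3LYP-D3(BJ)/def2-SVP in the gas phase goes with the smaller share of its change in bond order that C3-O4 has made at the transition state.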